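How high is the barrier of the step drawn below, and how long are its forming and breaking bonds at the transition state?

The drawn structures are these: `O=[N+]([O-])c1nccn1[C@H]1O[C@H](CO)[C@@H:8](O)[CH:9]=[CH:1]1.O=C1c2ccccc2C(=O)[N:2]1[O:5]>>O=[N+]([O-])c1nccn1[C@H]1O[C@H](CO)[C:8](O)[CH:9]=[CH:1]1.O=C1c2ccccc2C(=O)[N:2]1[OH:5]`. The substrate has a six-membered ring holding one oxygen atom. In that ring C8 carries a hydroxyl group and H8, and it is bonded to C9, which is double bonded to C1. The ring carbon next to C1 bears a nitro-substituted imidazole through a ring nitrogen, and the ring carbon next to C8 bears a hydroxymethyl group. In the phthalimide oxyl, O5 is bonded to N2, and N2 lies between two carbonyl groups in a five-membered ring fused to a benzene ring. On the right of the drawing, C8 has no hydrogen and O5 carries the former H8. So H8-O5 forms and C8-H8 breaks.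

In kind, the step is a hydrogen atom transfer to the phthalimide N-oxyl radical.

The forecaster saw the structures, the bonds that change, the method and the questions, and no number. The forecaster reasoned that the carbon-hydrogen bond at C8 should be unusually weak. It argued that the radical formed should be allylic and that the hydroxyl lone pair should stabilise it further. The forecaster reasoned that the two carbonyl groups should draw electron density from the nitrogen and make the abstracting oxygen electrophilic. It expected some charge transfer toward the oxyl to help the transition state. It also thought that the nitroimidazole and the ring oxygen should withdraw some density inductively. Some attraction between the partners should be lost at the saddle point, and that loss should raise the barrier. The forecaster reasoned that stretching the bond and reorganising the allyl system should both cost energy. It expected the step to be exothermic and the transition state to be slightly early. It expected C8-H8 to be stretched only moderately and H8-O5 to be a little longer than C8-H8.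

OrbMol v2 (a neural network potential) gave both geometries and energies. The potential was built to copy ωB97M-V/def2-TZVPD. Every electronic energy carries a correction from a small network trained on related steps at the potential's target DFT level. The scale is gas-phase electronic energy, from the partners' complex.

The computation yields a 21.9 kcal/mol barrier. The blind guess of 11.0 kcal/mol for the barrier came out 10.9 kcal/mol too low. The same step carries a -6.5 kcal/mol reaction energy, from start to end of the path, the products staying together as one complex. Just one starting arrangement and conformer of the partners was followed.

Now the structures behind that barrier. On the ring, the bond beside the reacting carbon appears as C9-C8 at 1.50 Å at the path's start, C9-C8 at 1.47 Å in the transition state and C9-C8 at 1.38 Å at the product end. The drawn double bond appears as C1-C9 at 1.32 Å at the reactant end of the path, C1-C9 at 1.33 Å at the saddle and C1-C9 at 1.38 Å at the product end of the path. On the side of the phthalimide oxyl, the computation returns an N2-O5 separation of 1.25 Å in the path's first minimum, N2-O5 at 1.32 Å in the transition state and N2-O5 at 1.36 Å at the product end of the path.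

The breaking bond appears as C8-H8 at 1.09 Å at the start of the path and C8-H8 at 1.33 Å at the saddle point. The forecast of 1.26 Å for C8-H8 was 0.07 Å too short. The forming bond shows an H8-O5 distance of 0.98 Å at the product end and H8-O5 at 1.25 Å at the transition state. The guess of 1.27 Å for H8-O5 ended up 0.02 Å too long. The expectation that H8-O5 would be a little longer than C8-H8 at the transition state did not hold. Zero-point energy is not part of the electronic energies, and a hydrogen moves in this step. A hydrogen bond that is not drawn joins the former H8 to a hydroxyl oxygen (three bonds from C8) at the end.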